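Exam question: in the step `CC(=O)OC[C:7](COC/[CH:9]=[CH:5]/[CH:6]=[CH2:1])=[CH2:3]>>CC(=O)OC[C@:7]12COC[C@@H:9]1[CH:5]=[CH:6][CH2:1][CH2:3]2`, which bonds change between which labelled atoms, and how high is the barrier? C1 is a methylene end of a conjugated chain of four carbons that runs through C6 and C5 to C9. C6 and C5 each bear one hydrogen, and C9 bears one hydrogen and a methylene group attached to the ether oxygen. C3 is the methylene end of a separate double bond to C7. C7 bears two arms: an acetoxymethyl group, whose methylene group joins C7 to the oxygen of the acetate ester, and a methylene group attached to the same ether oxygen. The step drawn here, read from left to right, is an intramolecular Diels-Alder reaction.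

The four-carbon chain from C1 to C9 is the diene and C3-C7 is the dienophile, and a tether of methylene, oxygen and methylene links C7 to C9 within the one molecule. Two bonds form: C1-C3 is a new bond, and C9-C7 is a new bond. C3-C7 drops to a single bond, C1-C6 drops to a single bond and C5-C9 drops to a single bond, while C6-C5 rises to a double bond. The product has a new six-membered carbocycle of C1, C3, C7, C9, C5 and C6, and a new five-membered ring of C7, C9, the two tether methylene groups and the ether oxygen. The two rings share the C7-C9 bond. C7 is a quaternary stereocentre bearing the acetoxymethyl group, C9 is a stereocentre bearing one hydrogen, and C1 and C3 are ring methylene groups.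

Geometries from B3LYP-D3(BJ)/def2-SVP; on them electronic energies in the gas phase, barriers from the reactant at its lowest located minimum. This step's barrier is 25.5 kcal/mol at B3LYP/def2-SVP and 21.7 kcal/mol at B3LYP-D3(BJ)/def2-SVP: it moves by -3.8 kcal/mol. The 329 steps of its class computed alike show -7.3 kcal/mol in the median for that change, eight of ten between -9.0 kcal/mol and -4.6 kcal/mol: this step lies over the upper end of that span. Add the class's median to a barrier at B3LYP/def2-SVP: in eight of ten or more of these steps the sum lay within 2.7 kcal/mol of the barrier at B3LYP-D3(BJ)/def2-SVP; on a next step of the class allow for as much. On this step itself 25.5 kcal/mol with the median added gives 18.2 kcal/mol, 3.5 kcal/mol from the 21.7 kcal/mol at B3LYP-D3(BJ)/def2-SVP: outside that allowance.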